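The forecaster could see the structures and the bonds that change, and it could see no number of the calculation. The reaction as drawn is `F/[CH:1]=[CH:7]/[CH:8]=[CH2:9].C[C:6](C)=[CH:2]C=O>>C[C:6]1(C)[CH2:9][CH:8]=[CH:7][C@H:1](F)[C@@H:2]1C=O`. The step drawn here, read from left to right, is a Diels-Alder reaction. Partner A is `[CH2:9]=[CH:8]/[CH:7]=[CH:1]/F`, which bears C1, C7, C8 and C9, and partner B is `C[C:6](C)=[CH:2]C=O`, which bears C2 and C6. In partner A, C1 carries the fluorine and C9 is the methylene end, and these two carbons are the ends of the chain of four. In partner B, C6 carries the two methyl groups and C2 carries the formyl group. Two bonds form, C9-C6 and C1-C2, so a six-membered ring closes. C8-C7 rises to a double bond in that ring. C9-C8, C7-C1 and C6-C2 each drop to a single bond.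

The forecaster reasoned that C6 would become quaternary and that its two methyl groups would keep C9 at a distance. It reasoned that the same methyl groups would also weaken the polarization drawing partner A toward C6. The fluorine was thought to enrich C1 slightly and to help C1-C2 form, but this premise is probably mistaken, since fluorine draws electron density from C1 and its lone pair enriches C7 and C9 instead. The forecaster expected a markedly uneven transition state, with C1-C2 well developed while C9-C6 would still hang back. The forecaster expected the approach to the dimethyl carbon to push the barrier above that of a plain unsaturated aldehyde, and it thought contact between the methyl groups and the chain of partner A would offset this only in part. The forecaster judged that one bond well along and the other still long would mean intermediate progress overall. It concluded that the transition state should be central.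

Now the calculation. The path has a single stage. The transition state is endo with respect to the formyl group, whose carbonyl is s-cis to the reacting C6-C2 double bond, and the reacting atoms form a ring of six. The two forming bonds are the place to start. The optimised geometry has C9-C6 measuring 2.09 Å at the transition state. The forecast of 2.65 Å for C9-C6 was 0.56 Å too long. The other forming bond appears as C1-C2 measuring 2.44 Å. The forecast of 2.10 Å for C1-C2 was 0.34 Å too short. The path ends with C9-C6 measuring 1.56 Å at the product end of the path and C1-C2 measuring 1.54 Å.

Bond orders are Wiberg bond orders in the IAO basis and charges are IAO charges. The forming bonds carry C9-C6 with a bond order of 0.45 at the transition state and C1-C2 with a bond order of 0.25. On the chain of partner A stand C8-C7 with a bond order of 1.39, C9-C8 with a bond order of 1.43 and C7-C1 with a bond order of 1.47. Partner B shows C6-C2 with a bond order of 1.35. At the transition state, C9-C6 is further along than C1-C2. In terms of progress, C9-C6 stands at 47% of its change in bond order at the transition state, and C1-C2 stands at 26% of its change in bond order. On average the two forming bonds stand at 37% of their change in bond order. The blind forecast that the transition state would be central does not hold: this is an early transition state.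

The energies come next. Unless the sentence names something else, read every energy as electronic energy at B3LYP-D3(BJ)/def2-SVP in the gas phase and every barrier as measured from the separated molecules. Across the two partners, the gap from the HOMO of partner B to the LUMO of partner A, 5.8 eV, is larger than the gap from the HOMO of partner A to the LUMO of partner B, 4.8 eV. Bringing the partners into shape costs 20.5 kcal/mol of electronic energy to distort partner A into its transition-state shape at B3LYP-D3(BJ)/def2-SVP in the gas phase. For the other partner, the price is 15.1 kcal/mol of electronic energy to distort partner B into its transition-state shape at B3LYP-D3(BJ)/def2-SVP in the gas phase. The two partners then meet with an electronic interaction energy of -20.5 kcal/mol between the two distorted partners at the transition state at B3LYP-D3(BJ)/def2-SVP in the gas phase. The drawn step as a whole carries a reaction energy of -38.0 kcal/mol at B3LYP-D3(BJ)/def2-SVP in the gas phase, in electronic energy, between the separate, relaxed molecules of the two sides. The climb to the saddle point comes out as a barrier of 15.2 kcal/mol at B3LYP-D3(BJ)/def2-SVP in the gas phase, in electronic energy, above the separated molecules. The blind forecast of 21.0 kcal/mol for the barrier in electronic energy above the separated molecules at B3LYP-D3(BJ)/def2-SVP in the gas phase was 5.8 kcal/mol too high.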